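I begin at the metal and read what sits next to it: `COC(=O)c1ccc2ccc([CH:2]=[O:7])c-2cc1.[MnH:6]<-1<-2(<-[C-]#[O+])(<-[C-]#[O+])<-[P:8](C(C)C)(C(C)C)CC[NH:4]2CC[P:1]1(C(C)C)C(C)C>>COC(=O)c1ccc2ccc([CH2:2][O-:7])c-2cc1.[Mn+:6]<-1<-2(<-[NH:4](CC[P:8]1(C(C)C)C(C)C)CC[P:1]2(C(C)C)C(C)C)(<-[C-]#[O+])<-[C-]#[O+]`. In the starting complex Mn6 carries two carbon monoxide ligands and an amine pincer with two diisopropylphosphino arms. I also see H6 on Mn6, and H4 on N4. An arrow in the drawing is a bond whose two electrons come from the ligand. The structures and energies rest on a neural network potential named OrbMol v2. The two drawn molecules lie together as a single complex at the start. The step is a hydride transfer from manganese to a carbonyl carbon, which gives an ion pair. Now I find the acceptor. The aldehyde group hangs on the five-membered ring of a fused bicyclic arene, and a methyl ester hangs on the seven-membered ring. By the drawing, C2-H6 forms while Mn6-H6 breaks.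

The forecaster had the drawing, the kind of step, the method and a note on the starting form, but no number. The forecaster judged H6 activated: a carbon monoxide ligand across the metal competed for electron density and weakened Mn6-H6, while the electron-rich phosphino arms and the amine added their push. It expected H4 to lock onto O7 as charge built there, in a bifunctional, outer-sphere approach, and it took this hydrogen bond for the main stabilising contact at the transition state and at the end. It reasoned that the acceptor was poorer than a simple aldehyde, as the electron-rich five-membered ring donated into C2 and reduction gave up that conjugation, with the ester on the seven-membered ring only partly offsetting this. It judged that separating charge with nothing around the pair was costly and left the metal with an open site, though a strong hydrogen bond and the attraction within the pair softened the cost, and it therefore expected an uphill step with a moderate barrier. Since the step ran uphill, it expected a somewhat late saddle point, with Mn6-H6 well stretched and C2-H6 still above a finished bond.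

Now I turn to the calculation. OrbMol v2 aims to copy ωB97M-V/def2-TZVPD, and a small network trained at this level on similar steps corrected its electronic energies. Electronic energies contain no zero-point energy, and a hydrogen moves in this step. The complex was taken as a singlet at all three points. Gas-phase electronic energy is meant, measured from the first minimum. I find a 13.6 kcal/mol barrier. The start is one located arrangement of the partners, in one conformer, which need not be the lowest. For the barrier the guess was 14.0 kcal/mol, 0.4 kcal/mol too high. The end lies 11.0 kcal/mol above the start. On the end minus the start the forecaster offered 8.0 kcal/mol, which is 3.0 kcal/mol too low. That leaves a return barrier of 2.6 kcal/mol. One barrier of the step, forward or back, lies near the error of the method. The earlier and later steps of the cycle were left out. Next I follow the moving hydride. C2-H6 reads 1.58 Å in the transition state. The guess for C2-H6 at the saddle point, 1.55 Å, came out 0.03 Å too short. Mn6-H6 reads 1.71 Å at the transition state. For Mn6-H6 in the transition state the guess came to 1.76 Å, 0.05 Å too long. The angle Mn6-H6-C2 is 143° in the transition structure. I check the carbonyl and its partner on nitrogen. O7-C2 comes to 1.26 Å in the transition state. O7···H4 is 1.73 Å in the transition structure, and N4-H4 is 1.04 Å at the saddle. Then I look at the pincer's hold on the metal. At the saddle point Mn6-N4 comes to 2.12 Å. Mn6-P1 is 2.29 Å in the transition structure, and at the transition state Mn6-P8 comes to 2.29 Å. Last, I look at the pair. H4 stays on N4, and at the end it holds O7 in an ion pair, and its own move was not followed. At the end H6 still bridges to Mn6, though the drawing shows no bond. No bond lengths are given for the start and the end, as too few were checked.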